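`C[S@:4](=[O:5])[S:2][CH:9](c1ccncc1)c1ccncc1`

Three bonds are what you have to watch today, H9-O5, H9-C9 and S2-S4, and you can read all three off the labelled reaction: `C[S@:4](=[O:5])[S:2][CH:9](c1ccncc1)c1ccncc1>>C[S:4][OH:5].c1cc([C:9](c2ccncc2)=[S:2])ccn1`. As drawn, from left to right, this step is a syn elimination of a thiosulfinate over five centres, giving a thiocarbonyl compound and a sulfenic acid.

What is the reactant made of? Start at sulfur S4: it carries a methyl group, a double bond to O5 and a single bond to S2, and the drawing marks it as a stereocentre. S2 links S4 to C9. And what sits on C9? You find hydrogen H9 and two pyridine rings, each joined through the ring carbon opposite its nitrogen.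

Now, which atom takes H9? O5 does: H9 passes from C9 to O5, where H9-O5 forms as H9-C9 breaks. What happens between the two sulfur atoms? S2-S4 breaks, and the molecule comes apart into two products. At the saddle point, H9, O5, S4, S2 and C9 make up a ring of five atoms.

Look at the carbon side. C9-S2 rises to a double bond. That gives you the thiocarbonyl compound `[S:2]=[C:9](c1ccncc1)c1ccncc1`. Now look at the other side. S4-O5 drops to a single bond. The sulfenic acid `C[S:4][OH:5]` carries the former H9 on O5, and O5 on S4.

The level is B3LYP-D3(BJ)/def2-SVP throughout, and the kind of energy is electronic; as its zero a barrier has the reactant at its lowest located minimum; no structure was relaxed in a solvent model: each such model acts on the gas-phase geometries as they are. The barrier of this step is 12.7 kcal/mol in the gas phase, 13.9 kcal/mol in a conductor-like polarizable continuum model of acetonitrile: a change of +1.2 kcal/mol. Looking at all 89 counted steps of this class, the barrier shifts by a median of +0.9 kcal/mol, in eight of ten steps by +0.1 kcal/mol to +1.5 kcal/mol; this step, itself counted, lies within that span. If a further step of this class is in question, the barrier in the conductor-like model of acetonitrile is estimated as the one in the gas phase plus 0.9 kcal/mol; that estimate has a margin of 0.8 kcal/mol (so far does the span reach from its median); the margin tells how well the one medium's barrier can stand in for the other's, nothing on the continuum model's accuracy; the margin of this class is larger than half of its median shift (0.8 kcal/mol against 0.9 kcal/mol): in eight of ten counted steps the barrier shifts the same way, by +0.1 kcal/mol at one end and +1.5 kcal/mol at the other. For the step at hand, 12.7 kcal/mol plus 0.9 kcal/mol gives 13.6 kcal/mol; the barrier computed in the conductor-like model of acetonitrile is 13.9 kcal/mol; the gap, 0.3 kcal/mol, lies inside the margin; had nothing been added, 1.2 kcal/mol would lie between the two. A basis as small as def2-SVP describes oxidised sulfur poorly. This step's gas-phase barrier is better taken from ωB97M-V/def2-TZVP, which on the same geometries gives 23.2 kcal/mol.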